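Let us stand at the reactant end of the path and simply look at what is drawn. You have two molecules. One is `C[CH:9]=[N+:3]=[N-:4]`, a chain in which C9 carries a methyl group and a hydrogen and is drawn with a double bond to N3, which in turn is drawn with a double bond to the terminal N4. N3 bears the formal positive charge and N4 the formal negative one. The other molecule is `C[C:2](C)=[CH:7]C=O`: C2 carries two methyl groups, C7 carries a hydrogen and the aldehyde group, and a double bond joins C2 and C7.

Now look at the product, `C[C@H:9]1[N:3]=[N:4][C:2](C)(C)[C@@H:7]1C=O`. What has to happen? C9-C7 forms and N4-C2 forms. In the drawn structures C9-N3 drops to a single bond, and C7-C2 drops to a single bond. Count the atoms in the product ring with me: C9, N3, N4, C2, C7. That is a ring of five atoms as drawn, and the formal charges are gone.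

So here are your questions. How many stages does the path have? Where on it does the transition state lie? How high is the barrier? And where do the two new bonds stand as you walk along?

Two conventions, and then we walk. For every energy that comes, the level is B3LYP-D3(BJ)/def2-SVP in the gas phase and the energies are given in electronic energy, unless something else is named; a barrier is counted from the complex of the two partners. For every measure of bonding, the bond orders are of Wiberg's kind, in the IAO basis.

How many stages, then? In the calculation, the path has a single stage.

Take a stop on the way to the top and look at the two gaps, C9 to C7 and N4 to C2: at 26% of the stretch of the path in which the bonds change the electronic energy at B3LYP-D3(BJ)/def2-SVP in the gas phase is 14.6 kcal/mol above the complex of the two partners, with C9-C7 at 2.44 Å (bond order 0.15), N4-C2 at 2.30 Å (0.20).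

Where is the top itself? By the computed path, the transition state lies at 40% of the stretch of the path in which the bonds change, and judged by how far the bond changes have come, the transition state is early.

How high is it? The climb comes out as a barrier in electronic energy above the complex of the two partners at B3LYP-D3(BJ)/def2-SVP in the gas phase that comes to 16.8 kcal/mol. Beside it stands a barrier in electronic energy above the complex of the two partners at ωB97M-V/def2-TZVP//B3LYP-D3(BJ)/def2-SVP in the gas phase that comes to 17.9 kcal/mol.

You asked about each new bond on its own. For the carbon-carbon contact, C9-C7 reaches half of its change at 54% of the stretch of the path in which the bonds change. For the nitrogen-carbon contact, N4-C2 reaches half of its change at 51% of that stretch.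

Now step past the top toward the product side. Keep your eye on the same two distances and on the energy, and read them for yourself: at 73% of the stretch of the path in which the bonds change the electronic energy at B3LYP-D3(BJ)/def2-SVP in the gas phase is 2.6 kcal/mol above the complex of the two partners, with C9-C7 at 1.88 Å (bond order 0.73), N4-C2 at 1.85 Å (0.71).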